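Student: In this enyne with an amino group on the alkyne, what happens along the path when the alkene and the alkyne close onto each other?

Tutor: Let us begin at the reactant end, with every bond still as drawn. The starting molecule is `C/[CH:3]=[C:5](\C)C[C:1]#[C:2]N`. Read it from the left. C3 carries a methyl group and a hydrogen, and it is doubly bonded to C5. C5 carries a methyl group of its own and a methylene group. That methylene group leads to C1, C1 is triply bonded to C2, and C2 bears the amino group. So alkene and alkyne sit in one chain, with a single methylene carbon between C5 and C1.

Now the product, `C[CH:3]1[C:2](N)=[C:1]2C[C:5]21C`. Two bonds are new here. C5-C1 forms, and with the methylene carbon that already joins these two atoms it closes a ring of three atoms. C3-C2 forms, and C3, C2, C1 and C5 then make a ring of four atoms. The two rings share the C5-C1 edge. In the drawing, C5-C3 drops to a single bond, and C2-C1 drops to a double bond, which still carries the amino group on C2. The reacting atoms in the transition state are these same four, arranged as a ring of four.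

That leaves the questions which the drawings leave open. How high is the barrier? Where on the path does the transition state lie? And how do the two new bonds stand at given places along the way?

Two conventions are needed for this. For the energies, what follows is electronic energy at B3LYP-D3(BJ)/def2-SVP in the gas phase wherever nothing else is named, with each barrier counted from the minimum at the reactant end of the path. For the bonds, by bond order is meant the Wiberg bond order in the IAO basis, by charge the IAO charge.

Take the height of the climb. The calculation gives a barrier of 55.6 kcal/mol in electronic energy above the minimum at the reactant end of the path at B3LYP-D3(BJ)/def2-SVP in the gas phase. On the same geometries it gives a barrier of 54.4 kcal/mol in electronic energy above the minimum at the reactant end of the path at ωB97M-V/def2-TZVP//B3LYP-D3(BJ)/def2-SVP in the gas phase.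

Next, the place of that summit. According to the calculation, the transition state lies at 22% of the stretch of the path in which the bonds change. There is also a verdict on its position: judged by how far the bond changes have come, the transition state is early.

As for the profile as a whole, the path has a single stage.

Now walk on beyond the summit and look at the four-membered ring near the middle of the stretch. The things to watch are the two new contacts, each with its length and its bond order. The calculation finds that at 51% of the stretch of the path in which the bonds change the electronic energy at B3LYP-D3(BJ)/def2-SVP in the gas phase is 36.4 kcal/mol above the minimum at the reactant end of the path, with C5-C1 at 1.97 Å (bond order 0.39), C3-C2 at 1.56 Å (0.90).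

Each new bond also has a mark of its own on the path. For the bond that closes the three-membered ring, C5-C1 is half changed at 42% of the stretch of the path in which the bonds change. For the other one, C3-C2 is half changed at 26% of that stretch.

What remains is the product end of the stretch. Look again at the same two contacts and at the energy that goes with them. The calculation finds that at 99% of the stretch of the path in which the bonds change the electronic energy at B3LYP-D3(BJ)/def2-SVP in the gas phase is 31.0 kcal/mol above the minimum at the reactant end of the path, with C5-C1 at 1.81 Å (bond order 0.58), C3-C2 at 1.50 Å (0.98).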